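How high a barrier stands between this open-chain radical and its closed ring? The reaction as drawn is `c1cccc(c1)-c1ccc(C(N(C[CH:7]=[CH2:5])c2[c:2]c(C(=O)O)ccc2Br)=O)cc1>>[CH2:5][C@@H:7]1CN(c2[c:2]1c(C(=O)O)ccc2Br)C(=O)c1ccc(-c2ccccc2)cc1`.

In kind, the step is a five-membered ring closure by an aryl radical onto an allyl group.

Begin with the structures. In the reactant, C2 is a ring carbon that carries the unpaired electron. One neighbour of C2 bears the carboxylic acid group, and the other bears the nitrogen. The bromine stands on the other neighbour of that nitrogen-bearing carbon. The nitrogen holds two further groups: a para-phenylbenzoyl group and an allyl group, whose methylene links it to C7. C7 is double-bonded to the terminal carbon C5.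

What has to change? C7-C2 forms. Nothing breaks as drawn. C5-C7 drops to a single bond, and in the product the unpaired electron stands on C5, a methylene group attached to C7.

Two questions are open. How close do C2 and C7 come at the transition state, and what happens to the double bond there? The computation finds C7-C2 of length 2.31 Å at the transition state, and C7-C2 measuring 1.53 Å at the path's product end. For the double bond, the optimised structures have C5-C7 at 1.32 Å at the path's start, C5-C7 measuring 1.34 Å at the saddle point and C5-C7 measuring 1.48 Å at the product end.

What, then, does reaching that geometry cost? On energy, the scale is gas-phase electronic energy, from the reactant-side minimum. Behind both geometries and energies stands a neural network potential, OrbMol v2. For this ring closure, the computation finds a barrier that comes to 2.2 kcal/mol. The barrier rests on one initial conformer.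

And where does the step finish? The closed ring comes out with a reaction energy that comes to -32.2 kcal/mol between the two end minima. The potential stands in for ωB97M-V with def2-TZVPD.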